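Which bonds change when this open-chain azide becomes a ring?

Start with the groups at the reacting atoms, as the drawing gives them: `C/[C:8]([N:7]=[N+:1]=[N-:4])=[N:3]\c1ccc(Cl)cc1>>C[c:8]1[n:7][n:1][n:4][n:3]1-c1ccc(Cl)cc1`. The step drawn here, read from left to right, is an azide-tetrazole ring closure.

The left side is one open-chain molecule, `C/[C:8]([N:7]=[N+:1]=[N-:4])=[N:3]\c1ccc(Cl)cc1`. A methyl group sits on C8 and a para-chlorophenyl group sits on N3, and N3-C8 is drawn as a double bond. The azide chain begins at N7, which hangs from C8 by a single bond, and runs on through N1 to N4. N1 carries a formal positive charge and the terminal N4 a formal negative one. The chain N3, C8, N7, N1, N4 has N3 at one end and N4 at the other.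

The right side is also one molecule, `C[c:8]1[n:7][n:1][n:4][n:3]1-c1ccc(Cl)cc1`, with the same atoms. It is a five-membered ring of one carbon and four nitrogens, and it has no formal charges. N3-N4 forms, and this new bond closes the ring. Every pair of atoms bonded on the left is still bonded on the right, with no bond lost outright. In the drawn product, C8-N7 rises to a double bond, and N3-C8 and N7-N1 each drop to a single bond.

Each reaction energy is the difference between the reactant and the product, each at its lowest located minimum: what the product side has, less what the reactant side has; the level is B3LYP-D3(BJ)/def2-SVP in the gas phase, for geometries and harmonic frequencies too; throughout this class one molecule becomes another. The electronic reaction energy of this step, -11.3 kcal/mol, becomes -9.8 kcal/mol with zero-point energy: the correction amounts to +1.5 kcal/mol. Every vibration keeps some energy even at absolute zero, its zero-point energy; no molecule is gained or lost here, so the correction reflects stiffer or softer vibrations, not more or fewer of them. Leaving the class aside and counting all 14,077 computed steps in which one molecule becomes another, none larger than 26 non-hydrogen atoms, the corrections have their median at 0.0 kcal/mol; -0.9 kcal/mol to +1.8 kcal/mol holds four in five; so a step of no known class is estimated by its electronic reaction energy unchanged, with 1.8 kcal/mol as the margin. In this class by itself 401 steps are counted: a median correction of +1.0 kcal/mol, with four in five from +0.9 kcal/mol to +1.7 kcal/mol; this step's own correction lies inside that range. On a further step of the class the estimate of the reaction energy with zero-point energy is its electronic reaction energy plus 1.0 kcal/mol, give or take 0.7 kcal/mol (how far that range reaches from its median); such a margin covers the correction alone and says nothing of how accurate either reaction energy is. Worked on this step, the rule by the count of molecules keeps -11.3 kcal/mol; computed: -9.8 kcal/mol; 1.5 kcal/mol apart, inside the count's margin of 1.8 kcal/mol. Worked with the class's median, -11.3 kcal/mol plus 1.0 kcal/mol comes to -10.3 kcal/mol, 0.5 kcal/mol from the computed -9.8 kcal/mol, inside the class's margin of 0.7 kcal/mol; the nearer estimate is the class's.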